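`C=C/[CH:6]=[C:5](O[Si](C)(C)C)\[CH:1]=[CH:7]/[CH3:3]>>C=C[CH2:6]/[C:5](O[Si](C)(C)C)=[CH:1]\[CH:7]=[CH2:3]`

`C=C/[CH:6]=[C:5](CC)\[CH:1]=[CH:7]/[CH3:3]>>C=C[CH2:6]/[C:5](CC)=[CH:1]\[CH:7]=[CH2:3]`

One class holds both reactions shown: taken from left to right as drawn, either one is a [1,5]-sigmatropic hydrogen shift.

The trimethylsiloxy member and the ethyl member share one open chain of seven carbon atoms, and in both the reacting atoms are H3 and the run of carbons C3, C7, C1, C5 and C6, with a vinyl group on C6. On the left-hand side of each reaction stands a triene whose methyl end, C3, carries H3. On the right-hand side stands an isomeric triene with a terminal methylene carbon at C3 and a saturated carbon at C6. H3-C6 is a new bond, and H3-C3 is lost. C3-C7 rises to a double bond. C1-C5 rises to a double bond. C7-C1 drops to a single bond. C5-C6 drops to a single bond. The one group that is changed stands on C5: the trimethylsiloxy member has a trimethylsiloxy group there, joined through its oxygen atom, and the ethyl member has an ethyl group, joined through its methylene carbon. On both sides of each reaction the group sits on C5, itself an atom whose bonds change. C5 is bonded to C6, and C1 and C7 stand between C5 and C3.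

At neither level is a structure relaxed again: reactants and products stand as optimised at B3LYP-D3(BJ)/def2-SVP; what is compared throughout is the electronic reaction energy in the gas phase; lower means further towards the negative; at 1.0 kcal/mol or less apart, two reaction energies are too close to call; either member's reaction energy is a difference between the reactant and the product, each at its lowest located minimum: right-hand side less left-hand side.

At B3LYP-D3(BJ)/def2-SVP the reaction energy of the trimethylsiloxy member is 5.5 kcal/mol and that of the ethyl member 4.3 kcal/mol; the two differ by 1.2 kcal/mol, with the ethyl member the lower.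

The trimethylsiloxy member has a reaction energy of 4.7 kcal/mol at B3LYP-D3(BJ)/def2-TZVP, the ethyl member one of 3.9 kcal/mol, 0.8 kcal/mol from each other: no lower member is named.

The ethyl member's reaction energy less the trimethylsiloxy member's equals the energy of an exchange on paper, in which the ethyl member's reaction runs forwards and the trimethylsiloxy member's backwards.

The step from B3LYP-D3(BJ)/def2-SVP to B3LYP-D3(BJ)/def2-TZVP changes the reaction energy of the trimethylsiloxy member by -0.8 kcal/mol and that of the ethyl member by -0.4 kcal/mol; the difference reads -1.2 kcal/mol at B3LYP-D3(BJ)/def2-SVP and -0.8 kcal/mol at B3LYP-D3(BJ)/def2-TZVP and so changes by 0.4 kcal/mol.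

From 105 reactions of this class 146 pairs were formed and counted: 0.3 kcal/mol is the median size of a difference's change, 0.4 kcal/mol that of a reaction energy's shift; in eight pairs out of ten the change is 0.6 kcal/mol or less; 81 pairs can be ranked at B3LYP-D3(BJ)/def2-SVP, and at B3LYP-D3(BJ)/def2-TZVP the ranking is unchanged in 66, reversed in none and lost, as too close, in 15; this pair was itself counted.

Looking ahead to the next pair of this class, take the difference as it stands at B3LYP-D3(BJ)/def2-SVP and use that value at B3LYP-D3(BJ)/def2-TZVP: eight pairs out of ten stay within 0.6 kcal/mol; the ranking is kept in 66 of 81 ranked pairs; one reaction energy alone shifts by 0.4 kcal/mol in the median, more than the 0.3 kcal/mol of a difference but short of double; the accuracy of either level is not what these counts test.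

This pair: a change of 0.4 kcal/mol in the difference, within the 0.6 kcal/mol that covers eight pairs in ten; at B3LYP-D3(BJ)/def2-SVP the lower reaction energy belongs to the ethyl member; at B3LYP-D3(BJ)/def2-TZVP the call is too close.

How often such an estimate holds was counted on some computed cases of the class; for further cases it may hold less often.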